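`C[CH:6]=[C:7]=O.O=[C:4]=[CH:3]F`

Reading the drawing, groups only: a methyl group sits on C6, a fluorine sits on C3, and each of these two carbons also carries one hydrogen. Next to them stand the two carbons that bear oxygen: C7 beside C6, C4 beside C3. C7 and C4 carry no substituent at all, just their oxygen and their one carbon neighbour.

Now the partners. The first molecule is methylketene, `C[CH:6]=[C:7]=O`: C6 is double-bonded to C7, and C7 is double-bonded to its oxygen. The second is fluoroketene, `O=[C:4]=[CH:3]F`: C3 is double-bonded to C4, and C4 is double-bonded to its oxygen. Same skeleton twice, with a different group on the end carbon.

The whole change as drawn: `C[CH:6]=[C:7]=O.O=[C:4]=[CH:3]F>>C[C@H:6]1[C:7](=O)[C@H:3](F)[C:4]1=O`. Two bonds form between the partners, C6-C4 and C7-C3, and in the same step C6-C7 and C3-C4 each drop to a single bond. Note the pairing: each new bond joins the group-bearing carbon of one partner to the oxygen-bearing carbon of the other.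

The product is `C[C@H:6]1[C:7](=O)[C@H:3](F)[C:4]1=O`. Its ring has four atoms, all carbon. Going round it: C6, C7, C3, C4, then back to C6. C7 and C4 sit at opposite corners, and each keeps its oxygen as a ketone outside the ring. The methyl group stays on C6 and the fluorine stays on C3, each beside its hydrogen, and these two carbons hold the other pair of opposite corners. Both are drawn as stereocentres.

For this reaction's class there is a card, counted over 40 reactions that we computed ourselves; as drawn, each is a [2+2] cycloaddition of two ketenes to a cyclobutane-1,3-dione, and each has a path that joins its two ends; all of them pair two ketenes with at most one group each. The level is ωB97M-V/def2-TZVP//B3LYP-D3(BJ)/def2-SVP in the gas phase, the energies are electronic, and a barrier counts from the separated molecules. From 8.6 kcal/mol to 20.6 kcal/mol run the middle eight tenths of the card's barriers; the median of all is 16.1 kcal/mol. As an estimate for a member left out, the median of the others has a mean absolute error of 4.3 kcal/mol; for 25% of the members it lies within two kcal/mol. This reaction's own estimate, made without it, is 16.5 kcal/mol. Computed for this reaction itself, the barrier is 7.8 kcal/mol. Among the card's barriers this one lies under the lower end of the span that holds eight of ten. The estimate missed by 8.7 kcal/mol, too high; that is larger than the card's mean error of 4.3 kcal/mol. At the saddle point, for C6-C4 the card's middle eight tenths run from 1.70 Å to 1.91 Å, the card's estimate is 1.75 Å, the calculated length 1.82 Å; for C7-C3 the card's middle eight tenths run from 2.57 Å to 2.84 Å, the card's estimate is 2.70 Å, the calculated length 2.76 Å. The saddle point is early, judged by how far the bond changes have come.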